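How high is the barrier of this step, when one and the same saddle point can be quoted as several different numbers?

Let us begin with the drawing, because everything else hangs on it: `CO[C:4](=O)[CH-:8][N+:7](C)(C)[CH2:2][C:1](C(F)(F)F)=[CH2:6]>>CO[C:4](=O)[C@@H:8]([CH2:6][C:1](C(F)(F)F)=[CH2:2])[N:7](C)C`

On the left, C8 carries the formal negative charge and bears the ester group through C4. Its neighbour N7 carries the formal positive charge and bears two methyl groups and the methylene carbon C2. C2 is joined to C1, which bears the trifluoromethyl group and a double bond to the methylene end C6. Follow the chain from C8 through N7, C2 and C1 to C6, and you can see that its two ends are the atoms that meet.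

Now read across the arrow. The C6-C8 bond forms and the C2-N7 bond breaks. C1-C2 rises to a double bond, and C6-C1 drops to a single bond. On the right, C8 bears a hydrogen, the ester group, the dimethylamino nitrogen N7 and C6, and the trifluoromethyl group stays on C1.

As drawn, from left to right, this step is a [2,3]-sigmatropic rearrangement of an allylic sulfonium or ammonium ylide.

Two questions are open. How high is the climb from the reactant to the saddle point between these structures? And how far does that number move when the same geometries are taken to other levels?

An energy needs its convention stated, so here it is. The setting, unless another is named: electronic energy, ωB97M-V/def2-TZVP//B3LYP-D3(BJ)/def2-SVP, the gas phase, with a barrier measured from the reactant at its lowest located minimum.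

For this step the calculation finds a barrier that comes to 13.2 kcal/mol in electronic energy above the reactant at its lowest located minimum at ωB97M-V/def2-TZVP//B3LYP-D3(BJ)/def2-SVP in the gas phase.

Now keep the geometries and change only the level. The barrier in electronic energy above the reactant at its lowest located minimum in the gas phase, always with the saddle point and the minima on both sides as optimised at B3LYP-D3(BJ)/def2-SVP, comes to 8.4 kcal/mol at B3LYP-D3(BJ)/def2-SVP, 9.0 kcal/mol at B3LYP/6-31G(d), 10.2 kcal/mol at PBE0-D3(BJ)/def2-SVP, 10.5 kcal/mol at PBE0-D3(BJ)/def2-TZVP and 13.2 kcal/mol at ωB97M-V/def2-TZVP.

Each of these can also be set against the level of the geometries themselves. Taking them one at a time, with B3LYP-D3(BJ)/def2-SVP as the reference, B3LYP/6-31G(d)//B3LYP-D3(BJ)/def2-SVP moves the barrier, counted from the reactant at its lowest located minimum, by no more than 0.6 kcal/mol, in electronic energy in the gas phase: the two values count as about the same.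

Next, with B3LYP-D3(BJ)/def2-SVP as the reference, PBE0-D3(BJ)/def2-SVP//B3LYP-D3(BJ)/def2-SVP gives a barrier, counted from the reactant at its lowest located minimum, that is 1.8 kcal/mol higher, in electronic energy in the gas phase.

Then, with B3LYP-D3(BJ)/def2-SVP as the reference, PBE0-D3(BJ)/def2-TZVP//B3LYP-D3(BJ)/def2-SVP gives a barrier, counted from the reactant at its lowest located minimum, that is 2.1 kcal/mol higher, in electronic energy in the gas phase.

Where does the step lead, once C8 and C6 are bonded?

The step has a -42.5 kcal/mol reaction energy in electronic energy between the minima at the two ends of the path at B3LYP-D3(BJ)/def2-SVP in the gas phase.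

The path shows a -41.2 kcal/mol reaction energy in electronic energy between the minima at the two ends of the path at ωB97M-V/def2-TZVP//B3LYP-D3(BJ)/def2-SVP in the gas phase.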